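Count the bonds to be made and broken, and take nothing else on trust: `[CH2:7]=[NH+:5][CH2-:4].CC(C)/[CH:6]=[CH:9]\C>>CC(C)[C@@H:6]1[CH2:4][NH:5][CH2:7][C@@H:9]1C`. C7-C9 and C4-C6 form, two new bonds in all, and nothing is drawn as breaking. C7-N5 and C9-C6 can be checked as well: each is drawn double on the left and single on the right. So C7-N5 drops to a single bond, and C9-C6 drops to a single bond.

The step drawn here, read from left to right, is a 1,3-dipolar cycloaddition of an azomethine ylide to an alkene.

Now check the drawing atom by atom. On the left, N5 stands between C7 and C4, with a formal positive charge on N5 and a formal negative charge on C4. In the other partner, C6 bears the isopropyl group and C9 bears the methyl group. On the right, the formal charges are gone. Even the hydrogens can be audited: N5, C6 and C9 bear one each on both sides, while C4 and C7 bear two each on both sides, so no hydrogen moves. The product ring holds five atoms: C6, C4, N5, C7 and C9. The isopropyl group and the methyl group stand on neighbouring ring atoms. The path in question is the exo one, with the methyl group as the reference group.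

A number means nothing until its terms are stated. Here the level is B3LYP-D3(BJ)/def2-SVP in the gas phase, energies are told in electronic energy and a barrier is measured from the complex of the two partners, save where something else is named. Also, by bond order is meant the Wiberg bond order in the IAO basis.

How far apart stand C7 and C9, and C4 and C6, at a point on the climb? The point at 24% of the stretch of the path in which the bonds change has an electronic energy at B3LYP-D3(BJ)/def2-SVP in the gas phase of 3.4 kcal/mol above the complex of the two partners, with 2.60 Å for C7-C9 (bond order 0.16), 2.65 Å for C4-C6 (0.15).

Next comes the saddle point, the place that deserves the closest check. Where does the transition state lie? The transition state lies at 36% of the stretch of the path in which the bonds change. What separates C7 from C9, and C4 from C6, at that place? The point at 36% of the stretch of the path in which the bonds change has an electronic energy at B3LYP-D3(BJ)/def2-SVP in the gas phase of 4.1 kcal/mol above the complex of the two partners, with 2.45 Å for C7-C9 (bond order 0.26), 2.51 Å for C4-C6 (0.25). How much of their change in bond order have the two forming bonds made there? The two forming bonds have made 24% of their change in bond order at the transition state, on average: by that measure (under 40% early, over 60% late) it is early; where it lies on the way, in per cent of the stretch, is another measure. How high is that saddle point above the complex, at each of two levels of theory? The calculation gives a barrier that comes to 4.1 kcal/mol above the complex of the two partners, in electronic energy at B3LYP-D3(BJ)/def2-SVP in the gas phase, and beside it stands a barrier that comes to 5.2 kcal/mol above the complex of the two partners, in electronic energy at ωB97M-V/def2-TZVP//B3LYP-D3(BJ)/def2-SVP in the gas phase.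

One claim on the whole path needs stating plainly: along the path the bonds change in one stage.

Look once more at C7 and C9, and at C4 and C6: what separates them on the far side of the saddle point? The point at 96% of the stretch of the path in which the bonds change has an electronic energy at B3LYP-D3(BJ)/def2-SVP in the gas phase of 44.4 kcal/mol below the complex of the two partners, with 1.69 Å for C7-C9 (bond order 0.93), 1.78 Å for C4-C6 (0.90). From the point at 96% of that stretch the energy has 15.9 kcal/mol yet to fall to the minimum at the product end of the path. For the step, the calculation finds a reaction energy of -60.3 kcal/mol between the minima at the two ends of the path, in electronic energy at B3LYP-D3(BJ)/def2-SVP in the gas phase. For steps of this kind the more reliable ωB97M-V/def2-TZVP puts the reaction energy about 9 kcal/mol lower than B3LYP-D3(BJ)/def2-SVP does, which would make it about -69 kcal/mol for this step.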